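Seeing `CC[N:7]=[N+:5]=[N-:8].C[C:9](C=O)=[CH2:2]>>CC[N:7]1[N:5]=[N:8][C@@:9](C)(C=O)[CH2:2]1`, the forecaster thought of the azide as a three-atom unit that would close onto the carbon-carbon double bond with both of its ends. The step drawn here, read from left to right, is a 1,3-dipolar cycloaddition of an azide to an alkene. Partner A is `CC[N:7]=[N+:5]=[N-:8]`, which bears N5, N7 and N8, and partner B is `[CH2:2]=[C:9](C)C=O`, which bears C2 and C9.

The drawing settles the basics. Two bonds form, N7-C2 and N8-C9. The product holds a ring of five atoms: N7, N5, N8, C9 and C2. The ethyl group stays on N7, C9 carries the methyl group and the aldehyde group, and C2 is a methylene end. C2-C9 drops to a single bond, and so does N7-N5.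

The forecaster reasoned that the aldehyde group on C9 would pull electron density out of the double bond. It reasoned that the filled orbital of the azide would then feed the empty orbital of the alkene. The forecaster expected the largest lobes of those orbitals on N7 and on C2, so N7-C2 should be the more advanced bond at the transition state. The methyl group on C9 should also hold back the bond at that carbon. The forecaster pictured both new bonds as long at the transition state, with N7-C2 the shorter of the two. The forecaster judged the transition state central, since the bond at C2 would be well advanced while the bond at C9 would not. The forecaster argued that the cost of the climb would come largely from bringing two molecules together and from bending the straight azide. One aldehyde group and one extra methyl group on the alkene should both enter that estimate. The forecaster expected a barrier counted from the separated molecules with the cost of that meeting included.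

Now to the geometry. In the calculation, the path runs in one stage. The optimised structure has N7-C2 at 2.01 Å at the transition state, against N7-C2 at 1.46 Å at the product end of the path. The blind forecast of 2.05 Å for N7-C2 at the transition state proved 0.04 Å too long, which counts as a hit. The other new bond shows N8-C9 at 2.33 Å, against N8-C9 at 1.51 Å at the product end of the path. The blind forecast of 2.45 Å for N8-C9 at the transition state proved 0.12 Å too long, which counts as a hit.

By bond order is meant the Wiberg bond order in the IAO basis, by charge the IAO charge, at B3LYP-D3(BJ)/def2-SVP. How far have the bonds come at that point? The two new bonds carry an N7-C2 bond order of 0.42 at the transition state and an N8-C9 bond order of 0.26. The bonds present from the start carry an N7-N5 bond order of 1.41, a C2-C9 bond order of 1.45 and an N5-N8 bond order of 2.15. N7-C2 has made 43% of its change in bond order, and N8-C9 has made 27% of its change in bond order. On average the two forming bonds stand at 35% of their change in bond order. The blind forecast that the transition state would be central does not hold: the transition state is early.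

Where does the charge stand at that point? Partner A has given up 0.07 e of charge at the transition state, and partner B has taken up 0.07 e of charge at the transition state. On the orbitals of the two partners, the gap from the HOMO of partner A to the LUMO of partner B at B3LYP-D3(BJ)/def2-SVP, 5.1 eV, is smaller than the gap from the HOMO of partner B to the LUMO of partner A at B3LYP-D3(BJ)/def2-SVP, 6.4 eV.

What remains is the price of reaching that geometry. What follows is free energy (harmonic, 1 atm) at M06-2X/def2-TZVP on geometries from B3LYP-D3(BJ)/def2-SVP in the gas phase, with each barrier counted from the separated molecules, wherever nothing else is named. Getting partner A into its shape at the saddle point takes an electronic distortion energy of partner A of 18.9 kcal/mol at B3LYP-D3(BJ)/def2-SVP in the gas phase. For partner B the figure is an electronic distortion energy of partner B of 10.6 kcal/mol at B3LYP-D3(BJ)/def2-SVP in the gas phase. Against these stands an electronic interaction energy of -18.9 kcal/mol between the two distorted partners at the transition state at B3LYP-D3(BJ)/def2-SVP in the gas phase. The step as a whole carries a -7.1 kcal/mol reaction energy between the separate, relaxed molecules of the two sides, in free energy (harmonic, 1 atm) at M06-2X/def2-TZVP//B3LYP-D3(BJ)/def2-SVP in the gas phase. In electronic terms the path has a barrier that comes to 10.7 kcal/mol above the separated molecules, in electronic energy at B3LYP-D3(BJ)/def2-SVP in the gas phase. Counting free energy, the step has a barrier that comes to 33.5 kcal/mol above the separated molecules, in free energy (harmonic, 1 atm) at M06-2X/def2-TZVP//B3LYP-D3(BJ)/def2-SVP in the gas phase. The blind forecast of 27.0 kcal/mol for the barrier in free energy (harmonic, 1 atm) above the separated molecules at M06-2X/def2-TZVP//B3LYP-D3(BJ)/def2-SVP in the gas phase proved 6.5 kcal/mol too low.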